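Here is my step: `c1(F)c[c:2](OC(F)(F)F)[cH:1][cH:4]c1-c1ccc(cn1)CN1C(=O)O[C@H](C)C1.[CH3:3]>>FC1=C[C:2]([C@@H:1]([CH:4]=C1c1ccc(CN2C(=O)O[C@@H](C2)C)cn1)[CH3:3])OC(F)(F)F`.

The forecaster thought that disrupting the aromatic ring would cost energy and that the new carbon-carbon bond would repay it. It concluded that the transition state would be early and reactant-like.

What happens here is an attack of a small carbon radical at a ring carbon of a six-membered aromatic ring.

I read the drawing for myself. In the substrate, C1 carries a hydrogen. Its ring neighbours are C2 and C4. C2 bears the trifluoromethoxy group. C1-C3 is the one bond that forms. In the drawn product, C1 bears C3 and a hydrogen, and C1-C2 and C4-C1 are both single. I fix that and go on.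

The forecaster reasoned that attack at C1 should put the unpaired spin on C2, on C4 and on the fluorine-bearing carbon para to C1. The oxygen on C2 should offer some help through its lone pair. The trifluoromethyl group would weaken that donation. The fluorine should have only a small effect. The forecaster judged that the pyridyl group would give the radical no direct stabilization. It argued that polar effects should be slight.

The forecaster expected an electronic barrier like that of methyl addition to benzene or slightly below it. It expected a free-energy cost on top, since joining two species into one should lose translational and rotational entropy. New low-frequency modes should offset part of that cost, and the forecaster mistakenly thought the same of zero-point changes, which normally raise the cost in such an addition. The forecaster reasoned that an early transition state should keep C1-C3 well beyond a normal single bond. It assumed that nothing here would shift the usual separation for carbon-radical additions to arenes.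

Now the calculation. The measure is gas-phase free energy (298 K and 1 atm, Grimme's treatment of low modes), from the separated molecules. Both geometries and energies rest on OrbMol v2 (a neural network potential).

How high is this step? The calculation yields a barrier of 19.9 kcal/mol. The blind forecast of 18.0 kcal/mol for the barrier was 1.9 kcal/mol too low. For the two sides I note a reaction energy of -1.6 kcal/mol between the separate, relaxed molecules of both sides. The path began from a single initial conformer.

Now I look at the ring bonds around C1. I begin with C1-C2 at 1.38 Å at the start of the path, beside C4-C1 at 1.38 Å at the reactant end of the path. Next stands a C1-C2 distance of 1.41 Å in the transition structure, with C4-C1 at 1.41 Å at the saddle. Then come a C1-C2 distance of 1.49 Å at the path's product end and a C4-C1 distance of 1.50 Å in the path's last minimum.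

That leaves the new bond. I write down a C1-C3 distance of 1.54 Å in the path's last minimum. The number I want most is a C1-C3 distance of 2.16 Å at the saddle point. The forecast of 2.28 Å for C1-C3 lay 0.12 Å too long. The potential approximates ωB97M-V in def2-TZVPD. The energy of the separated reactants was raised by four tenths of a kcal/mol, a shift fitted to DFT on similar steps.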